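`C/[C:9](=[N:3]\O)[C@@H:2](C)[CH:8]=O`

Student: How far does the barrier for this acyl shift depend on the level at which I quote it?

Tutor: Start with the bonds, named by their labels. C8-N3 forms and C2-C8 breaks. In the reactant `C/[C:9](=[N:3]\O)[C@@H:2](C)[CH:8]=O` the formyl carbon C8 hangs on C2, and C2 is joined to C9, which carries a double bond to N3, the nitrogen that bears the hydroxyl group. In the product `C/[C:9]([N:3](O)[CH:8]=O)=[CH:2]/C` the formyl group has moved over to that nitrogen. Two bonds in between have to adapt. C2-C9 rises to a double bond. C9-N3 drops to a single bond. The four labelled atoms C8, C2, C9 and N3 are all that takes part, and at the saddle point the reacting atoms form a ring of four atoms.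

Now to the way the numbers were obtained. The saddle point and the minima on both sides of it were optimised at B3LYP-D3(BJ)/def2-SVP, in the gas phase. Each other level named below is a single point on those same structures. Keep one convention in mind: unless something else is named, an energy here is an electronic energy at B3LYP-D3(BJ)/def2-SVP in the gas phase, and a barrier is counted from the minimum at the reactant end of the path.

That leaves three questions. How high is the barrier at each of these levels? What does each of them say about the energy balance between the two ends of the path? And how large is each shift against the level of the geometries?

The barriers come first, one level after another. For the migration of the formyl group, on the geometries optimised at B3LYP-D3(BJ)/def2-SVP, the saddle point's and those of the minima on both sides, the barrier in electronic energy above the minimum at the reactant end of the path in the gas phase comes to 46.4 kcal/mol at B3LYP-D3(BJ)/def2-SVP, 46.3 kcal/mol at B3LYP/def2-SVP, 48.4 kcal/mol at M06-2X/def2-TZVP and 49.4 kcal/mol at ωB97M-V/def2-TZVP.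

The reaction energies deserve a paragraph of their own. At the level of the geometries the calculation finds a reaction energy of -2.0 kcal/mol in electronic energy between the minima at the two ends of the path at B3LYP-D3(BJ)/def2-SVP in the gas phase. The next level in the same order yields a reaction energy of -2.1 kcal/mol in electronic energy between the minima at the two ends of the path at B3LYP/def2-SVP//B3LYP-D3(BJ)/def2-SVP in the gas phase. Then comes a reaction energy of -0.8 kcal/mol in electronic energy between the minima at the two ends of the path at M06-2X/def2-TZVP//B3LYP-D3(BJ)/def2-SVP in the gas phase. The list closes with a reaction energy of 1.1 kcal/mol in electronic energy between the minima at the two ends of the path at ωB97M-V/def2-TZVP//B3LYP-D3(BJ)/def2-SVP in the gas phase.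

Finally the shifts of the barrier, in the same order of levels. To begin, in electronic energy in the gas phase, the change from B3LYP-D3(BJ)/def2-SVP to B3LYP/def2-SVP//B3LYP-D3(BJ)/def2-SVP moves the barrier, counted from the minimum at the reactant end of the path, by 0.2 kcal/mol, which counts as about the same. Next, in electronic energy in the gas phase, the change from B3LYP-D3(BJ)/def2-SVP to M06-2X/def2-TZVP//B3LYP-D3(BJ)/def2-SVP raises the barrier, counted from the minimum at the reactant end of the path, by 2.0 kcal/mol. And for the remaining level, in electronic energy in the gas phase, the change from B3LYP-D3(BJ)/def2-SVP to ωB97M-V/def2-TZVP//B3LYP-D3(BJ)/def2-SVP raises the barrier, counted from the minimum at the reactant end of the path, by 3.0 kcal/mol.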